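In the reactant `COC1=[CH:8][C@@:5]2(C(C)(C)C)[N:4]=[N:6][C@@H:1]1[N:9]=[N:10]2`, a tert-butyl group sits on C5 and a hydrogen on C1, and a methoxy group stands on the ring carbon next to C1, the carbon drawn with a double bond to C8. The step as drawn is `COC1=[CH:8][C@@:5]2(C(C)(C)C)[N:4]=[N:6][C@@H:1]1[N:9]=[N:10]2>>COc1[cH:1][n:6][n:4][c:5](C(C)(C)C)[cH:8]1.[N:9]#[N:10]`. As drawn, from left to right, this step is a retro-Diels-Alder loss of dinitrogen from the bicyclic adduct of an azine and an alkyne. C1 and C5 are the two bridgeheads of the bicyclic frame, and three bridges of two atoms each join them: N6 and N4, N9 and N10, and the methoxy-bearing carbon and C8, each pair drawn with a double bond. C5 carries N4, N10 and C8 besides its tert-butyl group. C1 carries N6, N9 and the methoxy-bearing carbon besides its hydrogen. The two bonds that break are C5-N10 and N9-C1, and the N9 and N10 bridge leaves as dinitrogen, `[N:9]#[N:10]`, with a triple bond at N10-N9. The product `COc1[cH:1][n:6][n:4][c:5](C(C)(C)C)[cH:8]1` has an unsaturated six-membered ring with N6 and N4 adjacent, and the bridgeheads are now unsaturated ring atoms, C1 bearing its hydrogen and C5 its tert-butyl group. Geometries from B3LYP-D3(BJ)/def2-SVP; on them electronic energies in the gas phase, barriers from the reactant at its lowest located minimum. The barrier of this step: 1.2 kcal/mol at B3LYP-D3(BJ)/def2-SVP; 2.2 kcal/mol at ωB97M-V/def2-TZVP; the move, +1.0 kcal/mol. The moves of 54 steps computed alike in its class have the median +0.9 kcal/mol; between +0.7 kcal/mol and +1.1 kcal/mol fall eight of ten moves: this step lies inside that span. Take what B3LYP-D3(BJ)/def2-SVP gives for the barrier of a next step computed alike, add the class's median, and the result estimates the ωB97M-V/def2-TZVP barrier within an allowance of 0.2 kcal/mol: for eight of ten or more of the counted steps the allowance was enough. With nothing added this step's barriers at B3LYP-D3(BJ)/def2-SVP and at ωB97M-V/def2-TZVP lie 1.0 kcal/mol apart; the sum with the median, 2.1 kcal/mol, is 0.1 kcal/mol off, within the allowance. This step does not belong to the 54 steps counted.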